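`CC1(C)O[C:5](C)(C)[CH:7]1[OH:1]`

The ring of atoms in which the bonds change has four members at the saddle point: C5, H1, O1 and C7, in that order. The step as drawn: `CC1(C)O[C:5](C)(C)[CH:7]1[OH:1]>>CC(C)(O[CH:5](C)C)[CH:7]=[O:1]`. Sorted by what happens to the bonds, this step stands with steps that start from one molecule, from two public data sets, recomputed at one level, in which likewise a carbon-hydrogen bond forms, a carbon-carbon bond breaks, a hydrogen-oxygen bond breaks and a carbon-oxygen single bond becomes a double bond. Of a structure only the changing bonds, and which of them have an atom in common, decide on membership; 10 non-hydrogen atoms is the largest member's size.

Now the structures, written out for later me. The reactant `CC1(C)O[C:5](C)(C)[CH:7]1[OH:1]` is a neutral oxetane, a four-membered ring of one oxygen and three carbons, with a hydroxyl group on it. The ring oxygen is bonded to C5 on one side and to an unlabelled carbon with two methyl groups on the other. C5 has two methyl groups of its own. C7 is the ring carbon between those two substituted carbons; it bears one hydrogen and the hydroxyl oxygen O1, and H1 is the hydroxyl hydrogen.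

Four bonds change. O1-H1 breaks. C5-C7 breaks, and that opens the ring. C5-H1 forms, and C7-O1 rises to a double bond. The product `C[CH:5](C)OC(C)(C)[CH:7]=[O:1]` is an open-chain ether with an aldehyde group: C7 is the aldehyde carbon, and C5, now bearing the former H1, is the central carbon of an isopropyl group on the ether oxygen.

The two barriers are taken from the minimum at the reactant end of the path; one level serves throughout, B3LYP-D3(BJ)/def2-SVP, for geometries and harmonic frequencies too; free energies are for an ideal gas at 1 atm, 298.15 K; in this class one molecule passes through the saddle point. A Gibbs free energy of activation adds to the electronic barrier the changes in zero-point energy, thermal enthalpy and, times minus the temperature, entropy. A correction of -4.6 kcal/mol leads from this step's barrier of 78.7 kcal/mol in electronic energy to 74.1 kcal/mol in free energy. The entropy term alone comes to -0.4 kcal/mol: a single molecule keeps its translation and nearly all its rotation on the way to the saddle point. 191 steps of the class are counted: their median correction is -5.2 kcal/mol, and four of five run from -6.4 kcal/mol to -3.9 kcal/mol; this step's correction lies inside that range. With only the electronic barrier of a further step in hand: take off 5.2 kcal/mol, keep 1.3 kcal/mol as margin; at least four of five counted steps lay inside. Here: 73.5 kcal/mol with the median correction, 74.1 kcal/mol by the calculation: 0.6 kcal/mol apart, inside the margin.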